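`C[N:4]([SiH3:2])[CH:1]=[O:7]>>C/[N:4]=[CH:1]/[O:7][SiH3:2]`

`C[N:4]([SiH3:2])[C:1](c1c(F)c(F)c(F)c(F)c1F)=[O:7]>>C/[N:4]=[C:1](\c1c(F)c(F)c(F)c(F)c1F)[O:7][SiH3:2]`

Read from left to right, both reactions drawn here are of one class: each is a 1,3-shift of a silyl group from nitrogen to oxygen.

The single change between the two structures lies on C1: the hydrogen member carries a hydrogen atom there, and the pentafluorophenyl member carries a benzene ring with five fluorine atoms, attached to C1 through its one carbon that bears no fluorine. The rest of the two reactants is identical. The reactant of the hydrogen member is a formamide, and that of the pentafluorophenyl member a benzamide. In each, C1 is double-bonded to O7 and single-bonded to N4, and N4 bears a methyl group and the silyl group, whose silicon atom is Si2. In both reactions the Si2-O7 bond forms and the Si2-N4 bond breaks. N4-C1 rises to a double bond, and C1-O7 drops to a single bond. The varied group is bonded directly to C1, an atom that keeps all three of its bonded neighbours and stands next to N4 and O7, the two atoms that exchange Si2. The varied group takes part in neither the bond that forms nor the bond that breaks, and the fluorine atoms of the pentafluorophenyl member stand further off, on the ring carbons. Each product is a silyl imidate: C1 carries the varied group, a double bond to N4, which keeps its methyl group, and a single bond to O7, which now bears the silyl group.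

Two barriers that lie 1.0 kcal/mol or less apart count as too close to call; the two barriers have the same kind of zero: the reactant at its lowest located minimum; electronic energy and the gas phase apply to every barrier here; the geometries come from B3LYP-D3(BJ)/def2-SVP for both levels. At B3LYP-D3(BJ)/def2-SVP the barrier is 16.5 kcal/mol for the hydrogen member and 14.9 kcal/mol for the pentafluorophenyl member; between the two lies a gap of 1.6 kcal/mol, the pentafluorophenyl member being the lower. For the hydrogen member the barrier at B3LYP-D3(BJ)/def2-TZVP is 15.9 kcal/mol, for the pentafluorophenyl member it is 14.5 kcal/mol, a gap of 1.4 kcal/mol with the pentafluorophenyl member as the lower. The hydrogen member's barrier moves by -0.6 kcal/mol from B3LYP-D3(BJ)/def2-SVP to B3LYP-D3(BJ)/def2-TZVP, the pentafluorophenyl member's by -0.4 kcal/mol; the gap between the two, counted as the pentafluorophenyl member's barrier less the hydrogen member's, changes from -1.6 kcal/mol to -1.4 kcal/mol, by 0.2 kcal/mol. With 244 pairs of 171 reactions of this class counted, 0.5 kcal/mol is the median size of a barrier's move and 0.2 kcal/mol that of a gap's; eight of ten gaps move by 0.4 kcal/mol or less; among the 162 pairs with a called gap at B3LYP-D3(BJ)/def2-SVP the order is the same at B3LYP-D3(BJ)/def2-TZVP for 150, the other way round for none and too close to call for 12; this pair is one of those counted. With a further pair of the class in view, carry the gap over from B3LYP-D3(BJ)/def2-SVP to B3LYP-D3(BJ)/def2-TZVP unchanged and allow 0.4 kcal/mol, which covers eight cases of ten; against a gap's 0.2 kcal/mol, a barrier's own median move is 0.5 kcal/mol: twice as much or more; how true either level is lies outside these numbers. Here the gap moves by 0.2 kcal/mol, which is within the allowance of 0.4 kcal/mol; the order of the two holds, with the pentafluorophenyl member the lower at B3LYP-D3(BJ)/def2-SVP as at B3LYP-D3(BJ)/def2-TZVP.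

How often such an estimate holds was counted on some computed cases of the class; for further cases it may hold less often.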